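`C/[CH:10]=[CH:6]/Br.O=[N+]([O-])c1ccc([C:9](=[O:8])[O:1][OH:5])cc1`

A methyl group sits on C10 and a bromine on C6, the two carbons of the double bond in `C/[CH:10]=[CH:6]/Br.O=[N+]([O-])c1ccc([C:9](=[O:8])[O:1][OH:5])cc1>>C[C@H:10]1[C@H:6](Br)[O:5]1.O=[N+]([O-])c1ccc([C:9]([OH:8])=[O:1])cc1`. On the other partner, O5 carries H5 and is joined to O1, which stands on the carbonyl carbon C9. O8 is the carbonyl oxygen, and a nitro group sits on the ring opposite C9. As drawn, C10-O5, C6-O5 and H5-O8 form; O5-O1 and O5-H5 break.

As drawn, from left to right, this step is an epoxidation of an alkene by a peracid (the Prilezhaev reaction).

How high should the barrier be? The forecaster reasoned that the methyl group on C10 would enrich the alkene. It reasoned that the bromine on C6 would withdraw density from the pi bond, so the alkene should be a somewhat reluctant nucleophile. The forecaster reasoned that the nitro group would make O5 a better electrophile, and that this would pull the barrier down. The forecaster judged that the barrier would end a little above that of a plain alkene with a simple peracid.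

What should the step release? The forecaster reasoned that a weak oxygen-oxygen bond and a pi bond would be traded for two strong carbon-oxygen bonds. That trade should run strongly downhill. The forecaster expected the three-membered ring and the bromine on it to take back only a small amount.

Where does the saddle point stand? Unless something else is named, barriers are counted from the separated molecules and given in electronic energy, in the gas phase, at ωB97M-V/def2-TZVP//B3LYP-D3(BJ)/def2-SVP. The calculation finds a barrier that comes to 23.6 kcal/mol in electronic energy above the separated molecules at ωB97M-V/def2-TZVP//B3LYP-D3(BJ)/def2-SVP in the gas phase. On the height of this saddle point, the blind forecast of 17.0 kcal/mol for the barrier in electronic energy above the separated molecules at ωB97M-V/def2-TZVP//B3LYP-D3(BJ)/def2-SVP in the gas phase proved 6.6 kcal/mol too low.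

What does each kind of energy make of it? Next in line stands a barrier that comes to 23.5 kcal/mol in electronic energy with zero-point energy above the separated molecules at ωB97M-V/def2-TZVP//B3LYP-D3(BJ)/def2-SVP in the gas phase. The enthalpy of activation is the heat that must be taken up at constant pressure to bring the starting molecules to the saddle point. Enthalpy gives a barrier that comes to 23.5 kcal/mol in enthalpy above the separated molecules at ωB97M-V/def2-TZVP//B3LYP-D3(BJ)/def2-SVP in the gas phase. Free energy brings a barrier that comes to 34.9 kcal/mol in free energy (harmonic, 1 atm) above the separated molecules at ωB97M-V/def2-TZVP//B3LYP-D3(BJ)/def2-SVP in the gas phase. The treatment of low modes leads to a barrier that comes to 36.6 kcal/mol in free energy (low modes after Grimme, 1 atm) above the separated molecules at ωB97M-V/def2-TZVP//B3LYP-D3(BJ)/def2-SVP in the gas phase. The standard state is the final choice, and it yields a barrier that comes to 33.0 kcal/mol in free energy (harmonic, 1 M) above the separated molecules at ωB97M-V/def2-TZVP//B3LYP-D3(BJ)/def2-SVP in the gas phase. Its counterpart for the low modes is a barrier that comes to 34.7 kcal/mol in free energy (low modes after Grimme, 1 M) above the separated molecules at ωB97M-V/def2-TZVP//B3LYP-D3(BJ)/def2-SVP in the gas phase.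

From where else can the count start? The two partners can first settle into a complex, and the calculation then shows a barrier that comes to 27.9 kcal/mol in electronic energy above the complex of the two partners at ωB97M-V/def2-TZVP//B3LYP-D3(BJ)/def2-SVP in the gas phase. The same zero carries a barrier that comes to 29.3 kcal/mol in free energy (harmonic, 1 M) above the complex of the two partners at ωB97M-V/def2-TZVP//B3LYP-D3(BJ)/def2-SVP in the gas phase.

Where does the step lead? The two sides show a reaction energy that comes to -52.7 kcal/mol in electronic energy between the separate, relaxed molecules of the two sides at ωB97M-V/def2-TZVP//B3LYP-D3(BJ)/def2-SVP in the gas phase. The blind forecast of -50.0 kcal/mol for the reaction energy in electronic energy between the separate, relaxed molecules of the two sides at ωB97M-V/def2-TZVP//B3LYP-D3(BJ)/def2-SVP in the gas phase proved 2.7 kcal/mol too high. The path itself has a reaction energy that comes to -56.8 kcal/mol in electronic energy between the minima at the two ends of the path at ωB97M-V/def2-TZVP//B3LYP-D3(BJ)/def2-SVP in the gas phase. The same path also carries a reaction energy that comes to -56.8 kcal/mol in electronic energy between the minima at the two ends of the path at B3LYP-D3(BJ)/def2-SVP in the gas phase.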